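In the reaction `CS(=O)(=O)[C-:9]([N+:7](C)=[CH2:4])[C:3](C1OCCO1)=[O:5]>>CS(=O)(=O)[C:9]1=[C:3](C2OCCO2)[O:5][CH2:4][N:7]1C`, C9 carries a methylsulfonyl group and stands between N7 and the carbonyl carbon C3.

The step drawn here, read from left to right, is a ring closure of an acyl azomethine ylide to a 4-oxazoline.

In the reactant `[CH2:4]=[N+:7](C)[C-:9]([C:3](=[O:5])C1OCCO1)S(C)(=O)=O`, C9 bears the formal negative charge and has three neighbours: the sulfur of the methylsulfonyl group, N7 and C3. N7 bears the formal positive charge; besides C9 it holds a methyl group and is doubly bonded to C4, a methylene end. C3 is doubly bonded to O5, and its third substituent is a dioxolane ring, attached through the ring carbon that stands between the two ring oxygens. The reacting atoms form an open chain in the reactant, with O5 and C4 at its ends. The one bond drawn as new is C4-O5, which joins these ends. N7-C4 drops to a single bond, C3-O5 drops to a single bond, and C9-C3 rises to a double bond. The product `C[N:7]1[CH2:4][O:5][C:3](C2OCCO2)=[C:9]1S(C)(=O)=O` has no formal charge on any atom. Its new ring has five atoms, in the sequence C9, C3, O5, C4, N7, and holds one carbon-carbon double bond, between C9 and C3.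

A solvent model enters by single points alone, on the geometries optimised in the gas phase; barriers are heights above the reactant at its lowest located minimum; the level is B3LYP-D3(BJ)/def2-SVP throughout, and the kind of energy is electronic. The barrier of this step is 5.9 kcal/mol in a conductor-like polarizable continuum model of acetonitrile, 5.4 kcal/mol in the SMD (solvation model based on density) continuum model of acetonitrile; the shift with the change of model is -0.5 kcal/mol. Looking at all 55 counted steps of this class, the same change of model shifts the barrier by -0.5 kcal/mol in the median, and by -0.7 kcal/mol to -0.4 kcal/mol in eight of ten; this step, itself counted, lies within that span. For a further step that belongs to this class, the class's rule gives that step's barrier in the SMD model of acetonitrile as the one in the conductor-like model of acetonitrile less 0.5 kcal/mol, plus or minus 0.2 kcal/mol (so far does the span reach from its median); the margin is on the shift alone, not on how true either model is. For the step at hand, 5.9 kcal/mol less 0.5 kcal/mol gives 5.4 kcal/mol, the very value computed in the SMD model of acetonitrile, to the tenth; without the 0.5 kcal/mol of the rule the gap is 0.5 kcal/mol.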